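Where on its path does the saddle point of the step `COC(=O)[C@:5]12C[C@H](OC)[C@H:8]([CH:2]=[CH:7]1)[O:4][C:3]2=O>>COC(=O)[C:5]1=[CH:7][CH:2]=[CH:8][C@@H](OC)C1.O=[C:3]=[O:4]` lie, and where does that place it among the steps of its class?

The answer starts from what the drawing carries at the reacting atoms. C5 is a quaternary carbon: it bears the methyl ester group and is bonded to C3, to C7 and to a ring methylene group. C8 bears one hydrogen and is bonded to O4, to C2 and to the carbon that carries the methoxy group. The methoxy group therefore stands next to C8, on the neighbouring carbon, and the methylene group stands next to C5, linking C5 to that methoxy-bearing carbon. C7 and C2 each bear one hydrogen and are joined by the double bond of the reactant. C3 is a carbonyl carbon, bonded to O4 and to C5. C5 and C8 are the two bridgeheads of the reactant, joined through three bridges: C7 and C2; the methylene carbon and the methoxy-bearing carbon; C3 and O4. The bridge of C3 and O4 is the lactone.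

The step drawn here, read from left to right, is a retro-Diels-Alder loss of carbon dioxide from the bicyclic adduct of a 2-pyrone and an alkene.

Two bonds break in this step, C5-C3 and C8-O4, and the drawing shows no new link between atoms that were apart in the reactant. Both breaking bonds run from a bridgehead into the lactone bridge: C5-C3 is a carbon-carbon bond, C8-O4 a carbon-oxygen bond. C3 leaves with O4 and its carbonyl oxygen as carbon dioxide, and O4-C3 rises to a double bond. In the remaining skeleton, C5-C7 rises to a double bond, C2-C8 rises to a double bond, and C7-C2 drops to a single bond. The carbocycle of the product has six members and two carbon-carbon double bonds in a row, with a single bond between them. Counted around that ring, the sequence is C5, C7, C2, C8, the methoxy-bearing carbon, the methylene carbon, and back to C5. In the product the methyl ester group stands on C5, at one end of this diene, and C8 at the other end bears one hydrogen. The methoxy-bearing carbon and the methylene group keep their groups and still link C8 to C5. C5 and C8 are stereocentres in the reactant and alkene carbons in the product, and the methoxy-bearing carbon is a stereocentre on both sides of the arrow.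

Counted from the minimum at the reactant end of the path, the energies are electronic, at B3LYP-D3(BJ)/def2-SVP in the gas phase; how far a bond has come is measured by the share made of its change in Wiberg bond order from end to end of the path. 28.2 kcal/mol up to the saddle point, -17.3 kcal/mol from end to end of the path. The saddle point has C5-C3 at 1.84 Å (bond order 0.54) and C8-O4 at 2.09 Å (bond order 0.31). 53%: so far, on the mean, the two breaking bonds have come at the saddle point; over 246 steps of the class, computed alike, the median is 54%, and the middle eight tenths run from 53% to 55%: this step lies at the lower edge of that span, within a point of its end. These steps split at their median reaction energy, -9.5 kcal/mol: the more downhill half has its saddle points at a median of 54%, the other half at 54%: within a point of each other: in this class the two halves do not part; this step is of the more downhill half. Three classes computed alike, in the order of their median reaction energies, each with that median and with the median of how far the bonds have come at its saddle points: 372 steps of the kind a retro-Diels-Alder loss of carbon dioxide from the bicyclic adduct of a 2-pyrone and an alkyne: -53.4 kcal/mol, 39%; this step's own class, 246 steps: -9.5 kcal/mol, 54%; 421 steps of the kind an azide-tetrazole ring closure: +1.0 kcal/mol, 36%. Of every 100 steps of this step's class 0 have the bond in C5-C3's place further along at the saddle point, 100 the one in C8-O4's place, and in 0 the two are level or no call can be made; in this step C8-O4 is the further along. On a next step of this step's class allow for one point to either side of the class's median: eight of ten or more of its steps lie within that. At the more reliable ωB97M-V/def2-TZVP the median reaction energy for the azide-tetrazole ring closure would be about -5 kcal/mol in place of +1.0 kcal/mol, so over half of the steps counted for it are downhill, not uphill.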